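Which bonds change in `[CH3:4][OH:3].C1COC([CH:6]=[O:5])O1>>[CH2:4]=[O:3].C1COC([CH2:6][OH:5])O1`, what barrier does this step have in each of two calculations on one set of geometries, and what is to be allowed for on a next step of its class?

H4-C6 and H3-O5 have to be made, and H4-C4 and O3-H3 have to be broken. As drawn, from left to right, this step is an uncatalysed transfer of two hydrogens from an alcohol to a carbonyl group.

The alcohol is methanol, `[CH3:4][OH:3]`. Its carbon, C4, carries three hydrogens, and H4 is the one of these that is transferred. Its oxygen, O3, carries H3, the hydroxyl hydrogen. The carbonyl compound is the aldehyde `[O:5]=[CH:6]C1OCCO1`. C6 is the aldehyde carbon: it is double-bonded to O5, carries one hydrogen of its own and is joined to a ring carbon. That ring has five members, three carbons and two oxygens, and the carbon that bears the aldehyde group stands between the two ring oxygens. No ring bond is among the bonds that change, and neither is the bond that links the aldehyde group to the ring. All the molecules are neutral as drawn.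

H4 passes from carbon to carbon, from C4 to C6, and H3 passes from oxygen to oxygen, from O3 to O5. C4-O3 rises to a double bond, and C6-O5 drops to a single bond. As drawn, all of these bonds change in the same step. One product is formaldehyde, `[CH2:4]=[O:3]`, in which C4 bears two hydrogens. The other is the alcohol `[OH:5][CH2:6]C1OCCO1`, in which C6 now bears two hydrogens and O5 bears the former H3.

Gas phase, electronic energies, barriers from the separated molecules; the geometries come from B3LYP-D3(BJ)/def2-SVP. At B3LYP-D3(BJ)/def2-SVP this step's barrier is 19.2 kcal/mol, at ωB97M-V/def2-TZVP 28.2 kcal/mol: a move by +9.0 kcal/mol. Its class, 92 steps computed alike, has a median of +9.1 kcal/mol for that change, with eight of ten from +8.6 kcal/mol to +9.9 kcal/mol: this step lies inside that span. In eight of ten or more of these steps the class's median, added to the barrier at B3LYP-D3(BJ)/def2-SVP, gave the barrier at ωB97M-V/def2-TZVP to within 0.8 kcal/mol: on a next step of the class computed alike allow for that much. For this step too the sum came within the allowance: 28.3 kcal/mol, 0.1 kcal/mol from its barrier at ωB97M-V/def2-TZVP; without the median added the miss is 9.0 kcal/mol; this step is itself among the 92 steps counted.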